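Note to self, one step to remember: `O([C@H]1[C@@H]([C@H]([C@@H]([C@@H](CO)O1)O)O)O)c1[c:1]([O:9][CH2:3][CH:6]=[CH2:11])[cH:2][c:10]([c:8](c1)[C@@H](CC/C=C(/C)C(O)=O)C)C>>C[C@@H]([C:8]1C=C(O[C@H]2[C@H](O)[C@@H](O)[C@@H]([C@H](O2)CO)O)[C:1]([C@@H:2]([CH2:11][CH:6]=[CH2:3])[C:10]=1C)=[O:9])CC/C=C(\C(=O)O)C`.

The forecaster thought of one concerted shift of the allyl group from O9 to the ortho carbon C2. What happens here is a Claisen shift of an allyl aryl ether.

Reading the drawing: in the reactant O9 is bonded to ring carbon C1 and carries the allyl chain through C3, and C6 is double-bonded to C11. C2 is the ring carbon next to C1, and it bears hydrogen as its only substituent. Going to the product, C11-C2 forms and C3-O9 breaks. O9-C1, C6-C3 and C10-C8 each rise to a double bond, and C11-C6, C1-C2 and C2-C10 each drop to a single bond.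

The forecaster reasoned that the step stopped at the dienone. It argued that the ring would give up its aromatic stabilization with no compensation. That loss should be paid for in the barrier. The forecaster judged that the groups on C10 and C8 would have only small effects. It assumed that C2 would pay no penalty at the forming bond because it carried only hydrogen. The forecaster thought the sugar-bearing oxygen next to C1 would stabilize the developing polarization slightly. For the transition state it pictured a somewhat dissociative structure with the allyl fragment weakly held at both ends. The forecaster expected bond breaking to run ahead of bond making. It reasoned that C3-O9 would be the shorter of the two partial bonds, and that C11-C2 would remain the longer. The forecaster argued that the ring's loss would push the transition state slightly later than in a simple allyl vinyl ether. It concluded with one figure each for the barrier and for those two lengths.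

Now the calculation. A neural network potential named OrbMol v2 provided the energies and geometries. Convention for these notes: the measure is gas-phase electronic energy, from the path's first minimum, except where stated. Bond orders are Wiberg's, from GFN2-xTB.

The breaking bond comes first. The optimised structures have C3-O9 at 1.44 Å at the path's reactant end and C3-O9 at 2.06 Å in the transition state. The forecast of 2.08 Å for C3-O9 ended up 0.02 Å too long.

Over to the forming bond, where the saddle point has a C11-C2 separation of 2.16 Å at the saddle. The forecast of 2.30 Å for C11-C2 ended up 0.14 Å too long. The new bond comes out as C11-C2 at 1.56 Å at the end of the path.

Next, the bond orders. The saddle point carries C11-C2 with a bond order of 0.35 at the transition state and C3-O9 with a bond order of 0.32. Inside the ring the calculation puts C1-C2 with a bond order of 1.21, C2-C10 with a bond order of 1.24 and C10-C8 with a bond order of 1.52. Around the oxygen and the allyl chain the same structure has O9-C1 with a bond order of 1.40, C6-C3 with a bond order of 1.48 and C11-C6 with a bond order of 1.46.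

Now the energies. The whole step carries a 6.9 kcal/mol reaction energy, between the path's two minima. For the height of the saddle point the calculation lands on a barrier of 34.7 kcal/mol. The blind guess of 37.0 kcal/mol for the barrier was 2.3 kcal/mol too high. The path started from one starting conformer. The potential imitates ωB97M-V with def2-TZVPD. One shift fitted to DFT on steps of this kind lowered the energy of the saddle point by three tenths of a kcal/mol.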